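A: Here is the step as drawn: `CCC[CH-:5][S@@+:6](C)[C:4](C)(C)[CH3:8]>>CCC[CH2:5][S:6]C.C[C:4](C)=[CH2:8]`. C5 carries a propyl chain and the negative formal charge, and it is bonded to S6, which holds the positive formal charge and a methyl group. S6 is also bonded to C4, the quaternary carbon of a tert-butyl group. C8 is one of the three methyl carbons of that group, and it carries H8.

B: And across the arrow?

A: H8-C5 forms, H8-C8 breaks and C4-S6 breaks, while C8-C4 rises to a double bond. As drawn, from left to right, this step is an alpha',beta elimination of a free sulfonium ylide over five centres, the ylide carbon taking the beta hydrogen, giving an alkene and a sulfide.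

B: Where does the geometry come from?

A: The saddle point and the minima on both sides were optimised at B3LYP-D3(BJ)/def2-SVP, and every other level here is a single point on those geometries.

B: Then these questions are open. How high is the barrier at each level, how far does the number differ from one level to the next, and how much energy separates the two sides?

A: We need the convention for that. The level is B3LYP-D3(BJ)/def2-SVP in the gas phase, the energies are given in electronic energy and a barrier is counted from the reactant at its lowest located minimum, unless something else is named.

B: Give me the shifts before any barrier, one level at a time.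

A: Along the opening change, in electronic energy in the gas phase, the change from B3LYP-D3(BJ)/def2-SVP to B3LYP/6-31G(d)//B3LYP-D3(BJ)/def2-SVP moves the barrier, counted from the reactant at its lowest located minimum, by 0.3 kcal/mol: the two values count as about the same.

B: And the dispersion term on its own?

A: At B3LYP-D3(BJ)/def2-SVP, in electronic energy, the D3(BJ) dispersion term raises the barrier, counted from the reactant at its lowest located minimum, by 1.4 kcal/mol.

B: Now the remaining three levels, one after another.

A: In electronic energy in the gas phase, the change from B3LYP-D3(BJ)/def2-SVP to M06-2X/def2-TZVP//B3LYP-D3(BJ)/def2-SVP raises the barrier, counted from the reactant at its lowest located minimum, by 8.9 kcal/mol. For the next name in line, in electronic energy in the gas phase, the change from B3LYP-D3(BJ)/def2-SVP to ωB97M-V/def2-TZVP//B3LYP-D3(BJ)/def2-SVP raises the barrier, counted from the reactant at its lowest located minimum, by 9.7 kcal/mol. And for the third, in electronic energy in the gas phase, the change from B3LYP-D3(BJ)/def2-SVP to ωB97X-D/def2-TZVP//B3LYP-D3(BJ)/def2-SVP raises the barrier, counted from the reactant at its lowest located minimum, by 8.9 kcal/mol.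

B: With the shifts in hand, how high is the barrier itself?

A: With the saddle point and the minima on both sides kept as optimised at B3LYP-D3(BJ)/def2-SVP, the barrier in electronic energy above the reactant at its lowest located minimum in the gas phase comes to 9.2 kcal/mol at B3LYP-D3(BJ)/def2-SVP, 8.9 kcal/mol at B3LYP/6-31G(d), 7.8 kcal/mol at B3LYP/def2-SVP, 18.1 kcal/mol at M06-2X/def2-TZVP, 18.9 kcal/mol at ωB97M-V/def2-TZVP and 18.1 kcal/mol at ωB97X-D/def2-TZVP.

B: And the energy between the two sides of the arrow, in the same order of levels?

A: The step has a reaction energy of -32.8 kcal/mol at B3LYP-D3(BJ)/def2-SVP in the gas phase, in electronic energy, between the separate, relaxed molecules of the two sides. Beside it stands a reaction energy of -44.6 kcal/mol at B3LYP/6-31G(d)//B3LYP-D3(BJ)/def2-SVP in the gas phase, in electronic energy, between the separate, relaxed molecules of the two sides, and next to that a reaction energy of -42.4 kcal/mol at B3LYP/def2-SVP//B3LYP-D3(BJ)/def2-SVP in the gas phase, in electronic energy, between the separate, relaxed molecules of the two sides. The calculation then has a reaction energy of -31.6 kcal/mol at M06-2X/def2-TZVP//B3LYP-D3(BJ)/def2-SVP in the gas phase, in electronic energy, between the separate, relaxed molecules of the two sides. Next comes a reaction energy of -31.3 kcal/mol at ωB97M-V/def2-TZVP//B3LYP-D3(BJ)/def2-SVP in the gas phase, in electronic energy, between the separate, relaxed molecules of the two sides, and then a reaction energy of -31.8 kcal/mol at ωB97X-D/def2-TZVP//B3LYP-D3(BJ)/def2-SVP in the gas phase, in electronic energy, between the separate, relaxed molecules of the two sides.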